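Question: how does `[CH3:10][C@H:7]1[CH2:3][NH:5][C:2]1=[O:8]` open to `[CH2+]C=C(O)N[CH2-]` in a single step, in which sequence do its bonds change, and how high is the barrier?

Start from the structures as drawn. The reactant is a ring of four atoms: C7, C2, N5 and C3. C2 carries the carbonyl oxygen O8 and is bonded to N5, which bears one hydrogen. C3 is a methylene group between N5 and C7. C7 carries the methyl group C10, and H10 is one of the hydrogens of that methyl group. The labelled reaction is `[CH3:10][C@@H:7]1[C:2](=[O:8])[NH:5][CH2:3]1>>[OH:8][C:2]([NH:5][CH2-:3])=[CH:7][CH2+:10]`. Three changes can be read off directly. C7-C3 breaks, so the ring opens. C10-H10 breaks. O8-H10 forms, so the carbonyl oxygen becomes a hydroxyl group. The product is drawn as an open chain with a formal positive charge on C10 and a formal negative charge on C3.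

What would one expect from these structures alone? The forecaster reasoned that the four-membered ring makes C7-C3 cheap to stretch, so that this bond should lengthen ahead of the hydrogen transfer. It reasoned that the character developing at C3 and C7 would then pull H10 toward the oxygen. The forecaster concluded that cleavage and hydrogen shift are distinct events, so the path should run in two stages over a single transition state. The forecaster judged that the product, with two separated charges and, it mistakenly thought, no stabilizing groups at either end (the cation at C10 is in fact allylic and conjugated with the donors O8 and N5), should lie high above the reactant, and that the transition state should therefore be late. On the same grounds the forecaster expected a high barrier.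

Now follow the path from the reactant end. Two conventions come in here: unless something else is named, an energy here is an electronic energy at B3LYP-D3(BJ)/def2-SVP in the gas phase, and a barrier is counted from the minimum at the reactant end of the path, and bond orders are Wiberg bond orders in the IAO basis. The thing to look at on the way up is where H10 stands between C10 and O8, and how long the ring bond is there: at 24% of the stretch of the path in which the bonds change the electronic energy at B3LYP-D3(BJ)/def2-SVP in the gas phase is 75.8 kcal/mol above the minimum at the reactant end of the path, with O8-H10 at 1.30 Å (bond order 0.34), C10-H10 at 1.64 Å (0.53), C7-C3 at 1.81 Å (0.83). As for the two bonds to H10, along the path C10-H10 and O8-H10 change together. On the sequence of ring opening and hydrogen transfer: the blind forecast that C7-C3 would change before C10-H10 along the path does not hold: along the path C10-H10 changes before C7-C3.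

Where does the top lie? The calculation finds that the transition state comes at 46% of the stretch of the path in which the bonds change. For the height of that top the calculation gives a barrier of 86.7 kcal/mol in electronic energy above the minimum at the reactant end of the path at B3LYP-D3(BJ)/def2-SVP in the gas phase. On the same geometries the second method gives a barrier of 88.3 kcal/mol in electronic energy above the minimum at the reactant end of the path at ωB97M-V/def2-TZVP//B3LYP-D3(BJ)/def2-SVP in the gas phase. On the height: the blind forecast of 78.0 kcal/mol for the barrier in electronic energy above the minimum at the reactant end of the path at B3LYP-D3(BJ)/def2-SVP in the gas phase came out 8.7 kcal/mol too low. On the character of the top: the blind forecast that the transition state would be late holds: judged by how far the bond changes have come, the transition state is late.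

Beyond the top, the ring bond is the one to watch, with H10 now to be sought at the oxygen: at 76% of the stretch of the path in which the bonds change the electronic energy at B3LYP-D3(BJ)/def2-SVP in the gas phase is 80.0 kcal/mol above the minimum at the reactant end of the path, with O8-H10 at 0.98 Å (bond order 0.78), C10-H10 at 2.33 Å (0.04), C7-C3 at 2.22 Å (0.26). On the shape of the whole path: the blind forecast that the path would run in two stages does not hold: along the path the bonds change in one stage.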